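`COC(=O)[CH:5]=[N+:6]=[N-:7].C[C:3]#[C:1]C=O`

How high is the barrier of this step, and how far does the number differ from one level of theory to the next?

Begin with the ring of five reacting atoms at the saddle point, where the bonds change: C5, N6, N7, C3 and C1. All five carry their labels in the reaction as drawn: `COC(=O)[CH:5]=[N+:6]=[N-:7].C[C:3]#[C:1]C=O>>COC(=O)[C@H:5]1[N:6]=[N:7][C:3](C)=[C:1]1C=O`. The step drawn here, read from left to right, is a 1,3-dipolar cycloaddition of a diazo compound to an alkyne. On the left, C5 bears a hydrogen and the ester group and is joined to N6, which is joined to the end atom N7. In the other molecule, C3 bears a methyl group, C1 bears the aldehyde group, and a triple bond joins the two. Two bonds form, C5-C1 and N7-C3. C5-N6 drops to a single bond, and C1-C3 drops to a double bond.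

The saddle point and the minima on both sides were optimised at B3LYP-D3(BJ)/def2-SVP, and each other level here is a single point on those geometries. How high does the saddle point stand at the geometry's own level? What reaction energy belongs to the step? And what does each other level give for both?

The level is B3LYP-D3(BJ)/def2-SVP in the gas phase, the energies are given in electronic energy and a barrier is counted from the separated molecules, unless something else is named. The calculation gives a barrier of 12.9 kcal/mol above the separated molecules, in electronic energy at B3LYP-D3(BJ)/def2-SVP in the gas phase. With it comes a reaction energy of -48.4 kcal/mol between the separate, relaxed molecules of the two sides, in electronic energy at B3LYP-D3(BJ)/def2-SVP in the gas phase.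

Take PBE0-D3(BJ)/def2-SVP next, on the same basis set. On those geometries it yields a barrier of 12.4 kcal/mol above the separated molecules, in electronic energy at PBE0-D3(BJ)/def2-SVP//B3LYP-D3(BJ)/def2-SVP in the gas phase. Beside it stands a reaction energy of -56.4 kcal/mol between the separate, relaxed molecules of the two sides, in electronic energy at PBE0-D3(BJ)/def2-SVP//B3LYP-D3(BJ)/def2-SVP in the gas phase. From B3LYP-D3(BJ)/def2-SVP to PBE0-D3(BJ)/def2-SVP//B3LYP-D3(BJ)/def2-SVP the barrier, counted from the separated molecules, moves by 0.5 kcal/mol: the two values count as about the same; both barriers are in electronic energy in the gas phase.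

That basis set stays for ωB97X-D/def2-SVP. On the same geometries it yields a barrier of 16.7 kcal/mol above the separated molecules, in electronic energy at ωB97X-D/def2-SVP//B3LYP-D3(BJ)/def2-SVP in the gas phase. With it comes a reaction energy of -53.7 kcal/mol between the separate, relaxed molecules of the two sides, in electronic energy at ωB97X-D/def2-SVP//B3LYP-D3(BJ)/def2-SVP in the gas phase. From B3LYP-D3(BJ)/def2-SVP to ωB97X-D/def2-SVP//B3LYP-D3(BJ)/def2-SVP the barrier, counted from the separated molecules, rises by 3.8 kcal/mol; both barriers are in electronic energy in the gas phase.

Now the basis set changes, with ωB97X-D/6-311+G(d,p). The saddle point stands at a barrier of 19.0 kcal/mol above the separated molecules, in electronic energy at ωB97X-D/6-311+G(d,p)//B3LYP-D3(BJ)/def2-SVP in the gas phase. Beside it stands a reaction energy of -50.5 kcal/mol between the separate, relaxed molecules of the two sides, in electronic energy at ωB97X-D/6-311+G(d,p)//B3LYP-D3(BJ)/def2-SVP in the gas phase. From B3LYP-D3(BJ)/def2-SVP to ωB97X-D/6-311+G(d,p)//B3LYP-D3(BJ)/def2-SVP the barrier, counted from the separated molecules, rises by 6.1 kcal/mol; both barriers are in electronic energy in the gas phase.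

The same basis set serves M06-2X/6-311+G(d,p). On those geometries it yields a barrier of 17.3 kcal/mol above the separated molecules, in electronic energy at M06-2X/6-311+G(d,p)//B3LYP-D3(BJ)/def2-SVP in the gas phase. With it comes a reaction energy of -47.9 kcal/mol between the separate, relaxed molecules of the two sides, in electronic energy at M06-2X/6-311+G(d,p)//B3LYP-D3(BJ)/def2-SVP in the gas phase. From B3LYP-D3(BJ)/def2-SVP to M06-2X/6-311+G(d,p)//B3LYP-D3(BJ)/def2-SVP the barrier, counted from the separated molecules, rises by 4.4 kcal/mol; both barriers are in electronic energy in the gas phase.

The remaining level is ωB97M-V/def2-TZVP, with a basis set of its own. The saddle point stands at a barrier of 18.0 kcal/mol above the separated molecules, in electronic energy at ωB97M-V/def2-TZVP//B3LYP-D3(BJ)/def2-SVP in the gas phase. Beside it stands a reaction energy of -50.6 kcal/mol between the separate, relaxed molecules of the two sides, in electronic energy at ωB97M-V/def2-TZVP//B3LYP-D3(BJ)/def2-SVP in the gas phase. From B3LYP-D3(BJ)/def2-SVP to ωB97M-V/def2-TZVP//B3LYP-D3(BJ)/def2-SVP the barrier, counted from the separated molecules, rises by 5.1 kcal/mol; both barriers are in electronic energy in the gas phase.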